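What can be read off the drawing, with nothing computed yet? One molecule is `C=C/[CH:4]=[N+:1](/C)[CH2-:7]`. Its C4 carries a vinyl group and one hydrogen, its C7 is a bare methylene end with the formal negative charge, and N1 between them carries a methyl group and the formal positive charge. The other molecule is `Cl[C:5]#[CH:6]`. Chlorine sits on C5, hydrogen sits on C6, and a triple bond joins the two. Which atoms have to react? The two carbon ends of the vinyl-bearing molecule, C4 and C7, and the two carbons of the triple bond, C5 and C6. C4 and C7 differ in what they carry, and so do C5 and C6.

Two ends meet two ends, and that can happen in two ways. Which bonds does each way make? The substituted carbon at substituted carbon path is drawn as `C=C/[CH:4]=[N+:1](/C)[CH2-:7].Cl[C:5]#[CH:6]>>C=C[C@@H:4]1[N:1](C)[CH2:7][CH:6]=[C:5]1Cl`: C4-C5 forms and C7-C6 forms, giving `C=C[C@H]1C(Cl)=CCN1C`. The substituted carbon at unsubstituted carbon path is drawn as `C=C/[CH:4]=[N+:1](/C)[CH2-:7].Cl[C:5]#[CH:6]>>C=C[C@H:4]1[N:1](C)[CH2:7][C:5](Cl)=[CH:6]1`: C4-C6 forms and C7-C5 forms, giving `C=C[C@@H:4]1[CH:6]=[C:5](Cl)[CH2:7][N:1]1C`. Each product holds a ring of five atoms, and in each C4-N1 drops to a single bond and C5-C6 drops from a triple to a double bond. The drawings differ in one respect: with C4-C5, the vinyl group and the chlorine stand on neighbouring ring carbons; with C4-C6, the chlorine stands on the ring carbon next to C7.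

A drawing says what must change, and it leaves open how high the pass is. From these structures the forecaster reasoned that the vinyl group and the chlorine would have to pass each other on the way to C4-C5. It argued that C7 would carry the bulk of the negative charge and that the chlorine-bearing C5 would be the better partner for it. The forecaster thought that C6 would pair comfortably with the delocalized C4. The forecaster expected that the substituted carbon at unsubstituted carbon path would have the lower barrier.

Here the level is ωB97M-V/def2-TZVP//B3LYP-D3(BJ)/def2-SVP in the gas phase, energies are told in electronic energy and a barrier is measured from the separated molecules, save where something else is named. The blind forecast that the substituted carbon at unsubstituted carbon path would have the lower barrier does not hold: the barrier in electronic energy above the separated molecules at ωB97M-V/def2-TZVP//B3LYP-D3(BJ)/def2-SVP in the gas phase on the substituted carbon at unsubstituted carbon path, 0.7 kcal/mol, and that on the substituted carbon at substituted carbon path, 0.4 kcal/mol, are about the same.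

How wide is the gap between those two barriers? The barrier in electronic energy above the separated molecules at ωB97M-V/def2-TZVP//B3LYP-D3(BJ)/def2-SVP in the gas phase of the substituted carbon at substituted carbon path and that of the substituted carbon at unsubstituted carbon path lie 0.3 kcal/mol apart, which counts as about the same. The substituted carbon at substituted carbon path and the substituted carbon at unsubstituted carbon path lie too close to name a winner.

What can still be asked is where the two transition states part. On each path the reacting atoms form a ring of five atoms. Are the two forming bonds equally long there? C7-C6 at the transition state of the substituted carbon at substituted carbon path, 2.49 Å, is shorter than C4-C5, 2.57 Å. Across the fork, C4-C6 at the transition state of the substituted carbon at unsubstituted carbon path, 2.70 Å, is longer than C7-C5, 2.40 Å.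

Distances alone leave open how much bonding exists at those separations, so the next thing to ask for is a bond order. By bond order is meant the Wiberg bond order in the IAO basis, at B3LYP-D3(BJ)/def2-SVP. How far have the forming bonds come? The mean share of their change in bond order that the two forming bonds have made at the transition state of the substituted carbon at unsubstituted carbon path, 17%, and that at the transition state of the substituted carbon at substituted carbon path, 17%, are about the same. Where on the path does that place the two saddle points? The transition state is early in both paths.

Do the two forming bonds keep pace with each other? The synchronicity at the transition state of the substituted carbon at unsubstituted carbon path, 0.79, is smaller than that at the transition state of the substituted carbon at substituted carbon path, 0.88. Bond by bond, C7-C6 and C4-C5 are about equally far along at the transition state of the substituted carbon at substituted carbon path.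

What of the far end of each path, the two products? The reaction energy in electronic energy between the separate, relaxed molecules of the two sides at ωB97M-V/def2-TZVP//B3LYP-D3(BJ)/def2-SVP in the gas phase on the substituted carbon at unsubstituted carbon path, -90.0 kcal/mol, and that on the substituted carbon at substituted carbon path, -90.1 kcal/mol, are about the same.

The sceptic's last question is how far the comparison of barriers hangs on the level. The barrier in electronic energy above the separated molecules at B3LYP-D3(BJ)/def2-SVP in the gas phase on the substituted carbon at unsubstituted carbon path, -1.4 kcal/mol, and that on the substituted carbon at substituted carbon path, -1.4 kcal/mol, are about the same.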